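Student: How far does the barrier of this step depend on the calculation behind it, and what should I allow for on a next step of its kind?

Tutor: Start with the groups at the reacting atoms. In `C[S@@:9](=O)CC#N` the sulfur S9 carries a methyl group, a doubly bonded oxygen and a methylene group that bears the cyano group. In `C[C:1](=[O:7])[O:4][OH:2]` the carbon C1 carries a methyl group, the doubly bonded O7 and the singly bonded O4; O4 is joined to O2, and O2 holds H2. The step as drawn is `C[S@@:9](=O)CC#N.C[C:1](=[O:7])[O:4][OH:2]>>C[S@@:9](=O)(CC#N)=[O:2].C[C:1]([OH:7])=[O:4]`. As drawn, from left to right, this step is an oxidation of a sulfoxide to a sulfone by a peracid. The barrier is computed for the neutral sulfoxide and the neutral peracid in the gas phase, so it gives no rate, and this step alone does not show how a sulfoxide compares with its sulfide.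

O2 is the atom that passes to the sulfur: S9-O2 forms and O2-O4 breaks. H2 leaves O2 as well: O2-H2 breaks and H2-O7 forms. In the peracid part, C1-O7 drops to a single bond and O4-C1 rises to a double bond. In `CS(=O)(=O)CC#N` the sulfur now bears two doubly bonded oxygens, and `CC(=O)O` is the carboxylic acid left from the peracid.

Geometries from B3LYP-D3(BJ)/def2-SVP; on them electronic energies in the gas phase, barriers from the separated molecules. Between M06-2X/def2-TZVP and ωB97M-V/def2-TZVP this step's barrier moves by -3.3 kcal/mol: from 23.9 kcal/mol to 20.6 kcal/mol. For that change the class's median is -3.4 kcal/mol over 44 steps computed alike; eight of ten lie between -3.8 kcal/mol and -3.1 kcal/mol; this step lies inside that span. Take the barrier at M06-2X/def2-TZVP of a next step computed alike and add the median of its class; the barrier at ωB97M-V/def2-TZVP should lie within 0.4 kcal/mol of that: in the class itself that held for eight of ten or more of the steps. With nothing added this step's barriers at M06-2X/def2-TZVP and at ωB97M-V/def2-TZVP lie 3.3 kcal/mol apart; the class's median added gives a sum of 20.5 kcal/mol, 0.1 kcal/mol away: within the allowance. The 44 steps counted include this step.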